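In the open-chain reactant `C/[C:2](C#N)=[N:7]/[CH:1]=[C:8](/C)N` the four reacting atoms lie in a row: C2, N7, C1 and C8. C2 carries a methyl group and a cyano group and is drawn with a double bond to N7. N7 is joined by a single bond to C1, which bears one hydrogen. C1 is drawn with a double bond to C8, and C8 carries a methyl group and an amino group. In the product `C[C:2]1(C#N)[N:7]=[CH:1][C:8]1(C)N` the two ends of this row are joined, so a ring closes. C2-C8 forms. C8-C1 drops to a single bond, C1-N7 rises to a double bond, and C2-N7 drops to a single bond. C2 and C8 each end with four single bonds, and each keeps its two substituents. At the saddle point the reacting atoms form a ring of four atoms.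

How high is the climb to this saddle point, and what energy separates the two minima? How does each number respond when the level of theory is changed while the structures stay those already optimised? Here energies are given in electronic energy at B3LYP-D3(BJ)/def2-SVP in the gas phase, unless something else is named, and a barrier is counted from the minimum at the reactant end of the path. For the geometry's own level the calculation gives a barrier of 42.2 kcal/mol in electronic energy above the minimum at the reactant end of the path at B3LYP-D3(BJ)/def2-SVP in the gas phase. The ring closure comes with a reaction energy of 17.4 kcal/mol in electronic energy between the minima at the two ends of the path at B3LYP-D3(BJ)/def2-SVP in the gas phase.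

The next level keeps the basis set and leaves out the dispersion term. There the calculation gives a barrier of 44.1 kcal/mol in electronic energy above the minimum at the reactant end of the path at B3LYP/def2-SVP//B3LYP-D3(BJ)/def2-SVP in the gas phase. Set against the starting value, in electronic energy in the gas phase, the change from B3LYP-D3(BJ)/def2-SVP to B3LYP/def2-SVP//B3LYP-D3(BJ)/def2-SVP raises the barrier, counted from the minimum at the reactant end of the path, by 1.9 kcal/mol. The closure is given a reaction energy of 19.0 kcal/mol in electronic energy between the minima at the two ends of the path at B3LYP/def2-SVP//B3LYP-D3(BJ)/def2-SVP in the gas phase.

The remaining level differs in its functional and in its basis set. The calculation then gives a barrier of 41.0 kcal/mol in electronic energy above the minimum at the reactant end of the path at ωB97M-V/def2-TZVP//B3LYP-D3(BJ)/def2-SVP in the gas phase. For the closure it gives a reaction energy of 6.9 kcal/mol in electronic energy between the minima at the two ends of the path at ωB97M-V/def2-TZVP//B3LYP-D3(BJ)/def2-SVP in the gas phase. As for the barrier, in electronic energy in the gas phase, the change from B3LYP-D3(BJ)/def2-SVP to ωB97M-V/def2-TZVP//B3LYP-D3(BJ)/def2-SVP lowers the barrier, counted from the minimum at the reactant end of the path, by 1.2 kcal/mol.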